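`[C@H]([C@H](c1ccc(OC)c(O)c1)c1[c:3]c(c(OC)cc1)OC[CH:9]=[CH2:8])(CO)c1cc(O)c(OC)cc1`

The bonds to look at are C8-C3 and C8-C9, in `[C@H]([C@H](c1ccc(OC)c(O)c1)c1[c:3]c(c(OC)cc1)OC[CH:9]=[CH2:8])(CO)c1cc(O)c(OC)cc1>>c1([C@@H](c2ccc(c(c2)O)OC)[C@@H](CO)c2ccc(c(O)c2)OC)[c:3]2[CH2:8][CH:9]COc2c(OC)cc1`. C8-C3 forms, C8-C9 falls to a single bond, and no bond breaks as drawn.

As drawn, the step is an attack of an aryl radical on an allyl group that makes a six-membered ring.

What sits on the reacting atoms? In the reactant, C3 is the ring carbon that carries the unpaired electron. One of its ring neighbours bears the oxygen of the allyl ether. The other bears a methine carbon, which holds an aryl ring and a further substituted carbon with its hydroxymethyl group. C8 is the terminal methylene of the allyl group, and C9 is the inner carbon, joined to the methylene on oxygen. The allyl group and C3 thus sit on adjacent ring carbons, so a ring can close between them.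

Where does the unpaired electron stand in the product? It stands on C9, inside the new ring, and C8 is now a methylene between C9 and C3.

How far apart are C8 and C3 at the saddle, and how does that compare with the finished bond? The calculation returns C8-C3 at 2.32 Å in the transition structure and C8-C3 measuring 1.51 Å at the product end.

And what of the former double bond across the three pictures? The optimised structures have C8-C9 measuring 1.32 Å in the path's first minimum, C8-C9 measuring 1.34 Å in the transition structure and C8-C9 measuring 1.49 Å at the path's end.

What does this closure cost, and what does it return? For the energies, the measure is gas-phase free energy (298 K and 1 atm, low modes treated after Grimme), from the reactant-side minimum. The origin of both energies and geometries is OrbMol v2 (a neural network potential). This step has a barrier that comes to 6.5 kcal/mol. For the two sides of the step, the calculation finds a reaction energy of -36.0 kcal/mol from the first minimum to the last. The path was traced from one initial conformer. The potential approximates ωB97M-V in def2-TZVPD.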